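Two bonds have to form in `N#C[C:3]#[N+:8][O-:6].O=C[C:2](F)=[CH2:1]>>N#C[C:3]1=[N:8][O:6][C@:2](F)(C=O)[CH2:1]1`: C3-C1 and O6-C2. C3 bonds to the methylene end C1, and O6 bonds to C2, which carries the fluorine and the aldehyde group. C1-C2 drops to a single bond, and C3-N8 goes from a triple to a double bond. N8 and O6 stay joined, and a five-membered ring closes through C3, N8, O6, C2 and C1. The partner `C=C(F)C=O` is common to both reactions. The one change sits on C3: the cyano member starts from `N#CC#[N+][O-]`, and the bromo member starts from `[O-][N+]#CBr`. The varied group therefore stands directly on an atom that gains a bond. How high is the barrier with each group? What happens at the new bond on the changed atom, and what happens at the other new bond, across the ring from it? Where does each step end?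

Throughout, barriers are counted from the separated molecules; unless something else is named they are given in electronic energy, in the gas phase, at ωB97M-V/def2-TZVP//B3LYP-D3(BJ)/def2-SVP. In the calculation, from the cyano member to the bromo member the barrier in electronic energy above the separated molecules at ωB97M-V/def2-TZVP//B3LYP-D3(BJ)/def2-SVP in the gas phase goes down by 3.4 kcal/mol, from 11.6 kcal/mol to 8.2 kcal/mol.

The next place to look is the pair of forming bonds at each saddle point. The optimised structures show C3-C1 at 2.18 Å and O6-C2 at 2.50 Å at the transition state of the cyano member, and C3-C1 at 2.22 Å and O6-C2 at 2.50 Å at the transition state of the bromo member. For the bond that ends on the changed atom, C3-C1 at the transition state of the bromo member, 2.22 Å, is longer than that bond at the transition state of the cyano member, 2.18 Å. The question now turns from distances to the progress of the bonds, and here the bond orders are of Wiberg's kind, in the IAO basis, at B3LYP-D3(BJ)/def2-SVP. For O6-C2 and for the progress of the two forming bonds, the two members are about the same in the O6-C2 distance, the mean share of their change in bond order that the two forming bonds have made and the synchronicity, all at the transition state. Which new bond has come further in the cyano member? There, at the transition state of the cyano member, O6-C2 is less advanced than C3-C1. On the position along the path, the transition state is early in both members.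

The end of the step comes next, with the ring closed in each member. For the two isoxazoline-type products, `N#CC1=NO[C@](F)(C=O)C1` and `O=C[C@@]1(F)CC(Br)=NO1`, the reaction energy in electronic energy between the separate, relaxed molecules of the two sides at ωB97M-V/def2-TZVP//B3LYP-D3(BJ)/def2-SVP in the gas phase for the bromo member, -62.1 kcal/mol, is lower than that for the cyano member, -55.4 kcal/mol. Finally, in the calculation, the barrier in electronic energy above the separated molecules at B3LYP-D3(BJ)/def2-SVP in the gas phase for the bromo member, 2.7 kcal/mol, is lower than that for the cyano member, 7.8 kcal/mol.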